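`C[N+:5]([C-:8](c1cccc(C(F)(F)F)c1)[CH:2]=[CH2:7])=[CH2:1]`

Ring closure, pair of aryl groups: notes for later. Staying the same in both reactions is the whole reacting frame: N5 carries a methyl group and a formal plus, and is double-bonded to the methylene end C1. Next to it, C8 carries the formal minus and a vinyl arm made of C2 and C7. Drawn out for the 3-(trifluoromethyl)phenyl member, the step is `C[N+:5]([C-:8](c1cccc(C(F)(F)F)c1)[CH:2]=[CH2:7])=[CH2:1]>>C[N:5]1[C:8](c2cccc(C(F)(F)F)c2)=[CH:2][CH2:7][CH2:1]1`. C7 is joined to C1, so a five-membered ring closes, holding N5, C1, C7, C2 and C8. The new bond is C1-C7. N5-C1 drops to a single bond, C2-C7 drops to a single bond, and C8-C2 rises to a double bond. The formal charges are gone in the product.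

The one change is the aryl group on C8. The other member, the 2-fluorophenyl one, starts from `C=C[C-](c1ccccc1F)[N+](=C)C`. So the aryl ring hangs directly on a reacting atom, and the varied substituent stands on that ring: fluorine ortho to the attachment point in one member, the trifluoromethyl group meta in the other.

Open questions for this pair: how high is the barrier in each member, how far has the new bond come at each transition state, and where does each step end?

Barriers come up now. What follows is electronic energy at ωB97M-V/def2-TZVP on geometries from B3LYP-D3(BJ)/def2-SVP in the gas phase wherever nothing else is named, with each barrier counted from the reactant at its lowest located minimum. From the 2-fluorophenyl member to the 3-(trifluoromethyl)phenyl member the barrier in electronic energy above the reactant at its lowest located minimum at ωB97M-V/def2-TZVP//B3LYP-D3(BJ)/def2-SVP in the gas phase goes down by 1.1 kcal/mol, from 10.6 kcal/mol to 9.5 kcal/mol.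

On to the two transition states. By bond order is meant the Wiberg bond order in the IAO basis, at B3LYP-D3(BJ)/def2-SVP. The aryl group stands on C8, and C7 sits two bonds away from it, by way of C2. The bond to look at is the new one, C1-C7. How far has it come in each member? The share of its change in bond order that C1-C7 has made at the transition state of the 2-fluorophenyl member, 30%, and that at the transition state of the 3-(trifluoromethyl)phenyl member, 31%, are about the same. Placing each saddle point on the path, the transition state is early in both members.

Where does each step end? The reaction energy in electronic energy between the separate, relaxed molecules of the two sides at ωB97M-V/def2-TZVP//B3LYP-D3(BJ)/def2-SVP in the gas phase for the 3-(trifluoromethyl)phenyl member, -46.1 kcal/mol, is lower than that for the 2-fluorophenyl member, -44.7 kcal/mol.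

Back to the pair of barriers once more: the barrier in electronic energy above the reactant at its lowest located minimum at B3LYP-D3(BJ)/def2-SVP in the gas phase for the 2-fluorophenyl member, 12.0 kcal/mol, and that for the 3-(trifluoromethyl)phenyl member, 11.1 kcal/mol, are about the same.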